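`CC(=O)/[CH:1]=[N+:4](/C)[O-:3].N#CC[C:2]#[CH:5]>>CC(=O)[C@@H:1]1[N:4](C)[O:3][CH:5]=[C:2]1CC#N`

`CC(=O)/[CH:1]=[N+:4](/C)[O-:3].c1cc([C:2]#[CH:5])ccn1>>CC(=O)[C@@H:1]1[N:4](C)[O:3][CH:5]=[C:2]1c1ccncc1`

One class holds both reactions shown: taken from left to right as drawn, either one is a 1,3-dipolar cycloaddition of a nitrone to an alkyne.

Both reactions have the same nitrone on the left-hand side: C1 carries an acetyl group and a hydrogen and is double-bonded to N4, and N4 carries a methyl group and O3, with a formal positive charge on N4 and a formal negative charge on O3. Its partner on the left-hand side is a terminal alkyne with the triple bond C2-C5, where C5 bears hydrogen and C2 bears the group that differs. In the cyanomethyl member that group is cyanomethyl; in the 4-pyridyl member it is a 4-pyridyl ring. The right-hand side of each reaction holds one molecule, with a five-membered ring running through C1, N4, O3, C5 and C2. Two bonds are new there: C1-C2 forms and O3-C5 forms, and these close the ring. C1-N4 drops to a single bond, C2-C5 drops to a double bond, and both formal charges are gone. No pair of bonded atoms comes apart. The changed group sits directly on C2 on both sides, an atom that gains a new bond: on an alkyne carbon at the left, and at the right on a ring carbon bonded to C1 and C5. In the cyanomethyl member a methylene carbon joins C2 and carries the cyano group; in the 4-pyridyl member a ring carbon joins C2, and the ring nitrogen lies opposite that carbon.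

Lower means further towards the negative; at 1.0 kcal/mol or less apart, two reaction energies are too close to call; reactants and products keep the structures optimised at B3LYP-D3(BJ)/def2-SVP, at whichever level their energy is computed; a reaction energy is, for both members, the difference between the separate, relaxed molecules of the two sides, left-hand side subtracted from right-hand side; gas phase and electronic energy are common to the four reaction energies.

At B3LYP/def2-SVP the reaction energy of the cyanomethyl member is -43.2 kcal/mol and that of the 4-pyridyl member -40.7 kcal/mol; the two differ by 2.5 kcal/mol, with the cyanomethyl member the lower.

At B3LYP-D3(BJ)/def2-SVP, -50.7 kcal/mol is computed as the reaction energy of the cyanomethyl member, -49.3 kcal/mol as that of the 4-pyridyl member: the cyanomethyl member is lower in reaction energy by 1.4 kcal/mol.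

Subtracting the cyanomethyl member's reaction energy from the 4-pyridyl member's gives the energy of a formal exchange: the 4-pyridyl member's reaction forwards, the cyanomethyl member's backwards.

Putting B3LYP-D3(BJ)/def2-SVP in place of B3LYP/def2-SVP shifts the cyanomethyl member's reaction energy by -7.5 kcal/mol and the 4-pyridyl member's by -8.6 kcal/mol; the difference between the two changes by 1.1 kcal/mol, from +2.5 kcal/mol to +1.4 kcal/mol.

For this class the count runs over 301 pairs, which draw on 307 reactions: one reaction energy shifts by 6.6 kcal/mol and a pair's difference by 0.6 kcal/mol (median sizes); in eight pairs out of ten the difference changes by 1.3 kcal/mol at most; for the 211 pairs that can be ranked at B3LYP/def2-SVP, the ranking at B3LYP-D3(BJ)/def2-SVP is the same in 178, reversed in none and too close to call in 33; this pair was itself counted.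

Looking ahead to the next pair of this class, estimate the difference at B3LYP-D3(BJ)/def2-SVP by the one at B3LYP/def2-SVP; eight times out of ten the two lie within 1.3 kcal/mol; in 178 of the 211 ranked pairs the lower member stays the same; single reaction energies are shifted at least twice as much, 6.6 kcal/mol against 0.6 kcal/mol in the median; agreement between the two settings is counted; the accuracy of either level is a separate matter.

This pair: a change of 1.1 kcal/mol in the difference, within the 1.3 kcal/mol that covers eight pairs in ten; the ranking is the same both times: the cyanomethyl member lies lower at B3LYP/def2-SVP and at B3LYP-D3(BJ)/def2-SVP.

How often such an estimate holds was counted on some computed cases of the class; for further cases it may hold less often.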